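`[CH2:2]=[N+:1]=[N-:5].CC(C)[C:7]1=[CH:3]CCC1`

You asked: what does the group on C7 do to the barrier when diazomethane adds across a substituted cyclopentene?

Let us start with the drawing, taking the isopropyl member as our example: `[CH2:2]=[N+:1]=[N-:5].CC(C)[C:7]1=[CH:3]CCC1>>CC(C)[C@@:7]12CCC[C@@H:3]1[N:5]=[N:1][CH2:2]2`. On one side stands diazomethane, `[CH2:2]=[N+:1]=[N-:5]`, with the methylene carbon C2 at one end, N1 in the middle and the terminal nitrogen N5 at the other end. On the other side stands the alkene `CC(C)[C:7]1=[CH:3]CCC1`, a five-membered carbon ring with its double bond between C3 and C7. C3 carries one hydrogen. C7 carries none: it bears the isopropyl group instead. The group that varies therefore sits directly on a reacting atom, the very carbon that C2 has to reach.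

Two bonds form in every member: C2-C7 and N5-C3. C7-C3 drops to a single bond, and so does C2-N1. At the transition state the reacting atoms C2, N1, N5, C3 and C7 form a ring of five atoms. The drawn product, `CC(C)[C@@:7]12CCC[C@@H:3]1[N:5]=[N:1][CH2:2]2`, keeps that ring, with a double bond between N1 and N5.

Now compare the members. Three of them carry a plain alkyl group on C7: the propyl group in `CCC[C:7]1=[CH:3]CCC1`, the isopropyl group you have just seen, and the tert-butyl group in `CC(C)(C)[C:7]1=[CH:3]CCC1`. What separates them is the carbon attached to C7, which has one, two or three carbon neighbours besides C7 in that order. The fourth member, `[CH:3]1=[C:7](C2OCCO2)CCC1`, carries the 1,3-dioxolan-2-yl group. Its carbon attached to C7 sits in a ring of its own and bears two oxygens and one hydrogen.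

What might one say from the structures alone? The forecaster reasoned that the barrier would fall as the alkene grew electron-poorer. It reasoned that the three alkyl groups would donate in roughly equal measure, and that branching would then decide their order. The forecaster expected that a propyl chain could turn away from the approaching diazomethane. An isopropyl group would have to keep one methyl near the forming bond, and a tert-butyl group would put a methyl in the path of C2. The forecaster expected the barrier to climb from propyl through isopropyl to tert-butyl. The forecaster reasoned that the two oxygens of the 1,3-dioxolan-2-yl group would pull electron density from the double bond. It judged that the small ring would tie the group back, and that the group would demand less room than isopropyl. The forecaster expected that this member would lie below even propyl.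

Now we need numbers, and a footing for them: here the level is ωB97M-V/def2-TZVP//B3LYP-D3(BJ)/def2-SVP in the gas phase, energies are told in electronic energy and a barrier is measured from the separated molecules, save where something else is named.

The blind forecast that the barriers would rise in the order the 1,3-dioxolan-2-yl member, the propyl member, the isopropyl member and the tert-butyl member holds as far as the calculation tells them apart: in rising order of the barrier in electronic energy above the separated molecules at ωB97M-V/def2-TZVP//B3LYP-D3(BJ)/def2-SVP in the gas phase: the 1,3-dioxolan-2-yl member, 15.4 kcal/mol; the propyl member, 18.7 kcal/mol, and the isopropyl member, 19.1 kcal/mol, and the tert-butyl member, 19.1 kcal/mol, about the same. Between its members the series spans a range of 3.7 kcal/mol between the lowest and the highest value of the barrier in electronic energy above the separated molecules at ωB97M-V/def2-TZVP//B3LYP-D3(BJ)/def2-SVP in the gas phase in the series.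

What else changes from member to member? Take the energy of the whole reaction first.

In rising order of the reaction energy in electronic energy between the separate, relaxed molecules of the two sides at ωB97M-V/def2-TZVP//B3LYP-D3(BJ)/def2-SVP in the gas phase: the 1,3-dioxolan-2-yl member, -43.3 kcal/mol; the isopropyl member, -39.6 kcal/mol, and the propyl member, -39.6 kcal/mol, about the same; the tert-butyl member, -38.5 kcal/mol.

Next, how far have the new bonds come at the saddle point? For that we need a yardstick: the bond orders are of Wiberg's kind, in the IAO basis, at B3LYP-D3(BJ)/def2-SVP. To place the saddle point on the path, the transition state is early in all four members. Look at our example: C2-C7 has made 34% of its change in bond order at the transition state of the isopropyl member, and N5-C3 has made 30% of its change in bond order. In the calculation, C2-C7 and N5-C3 are about equally far along at the transition state of the isopropyl member. Turning to the propyl chain, C2-C7 has made 35% of its change in bond order at the transition state of the propyl member, and N5-C3 has made 30% of its change in bond order. The group with the two oxygens comes next: C2-C7 has made 34% of its change in bond order at the transition state of the 1,3-dioxolan-2-yl member, and N5-C3 has made 30% of its change in bond order. Here too, at the transition state of the 1,3-dioxolan-2-yl member, C2-C7 and N5-C3 are about equally far along. With three methyls on the attached carbon, C2-C7 has made 34% of its change in bond order at the transition state of the tert-butyl member, and N5-C3 has made 31% of its change in bond order. The computed structure gives the same kind of answer: at the transition state of the tert-butyl member, C2-C7 and N5-C3 are about equally far along.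

One more question: how evenly do the bonds change? The two members with the open alkyl groups of our first pair show a synchronicity of 0.93 at the transition state of the isopropyl member and a synchronicity of 0.92 at the transition state of the propyl member. The remaining two show a synchronicity of 0.94 at the transition state of the 1,3-dioxolan-2-yl member and a synchronicity of 0.94 at the transition state of the tert-butyl member.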